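`C/[C:2](C1OCCO1)=[S+:1]\[O-:4].C[CH:5]=[CH2:3]`

Let us begin with the groups, as drawn. C2 carries a methyl group and a ring of five atoms, two of them oxygen, joined to C2 through the carbon that stands between those two oxygens. C2 has no hydrogen. Its third neighbour is S1, held by a double bond, and S1 bears O4. The drawing puts a positive formal charge on S1 and a negative one on O4. What does the other molecule offer? It is propene: C5 carries a methyl group and one hydrogen, and C3 is the methylene end. Here is the whole reaction: `C/[C:2](C1OCCO1)=[S+:1]\[O-:4].C[CH:5]=[CH2:3]>>C[C@:2]1(C2OCCO2)[S:1][O:4][CH2:3][C@H:5]1C`.

What do you see when you lay the two molecules side by side? The first offers a chain of three atoms, C2, S1 and O4, with C2 and O4 at its ends. The second offers a double bond with two ends, C5 and C3. Which end goes to which? Read the product, `C[C@@H:5]1[CH2:3][O:4][S:1][C@:2]1(C)C1OCCO1`. O4 is now bonded to C3, the methylene end, and C2 is bonded to C5, the carbon with the methyl group. So the two methyl-bearing carbons are neighbours in the product, and each of them is a stereocentre as drawn. The product's ring holds five atoms, in the sequence C2, S1, O4, C3, C5, and the formal charges on S1 and O4 are gone.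

How many bonds form? Two: C2-C5 forms, and O4-C3 forms. What happens to the two double bonds? C2-S1 drops to a single bond, and C5-C3 drops to a single bond. At the saddle point the reacting atoms form a ring of five atoms, and the shape of this transition state is endo. How high is that saddle point?

No structure was relaxed in a solvent: each number there rests on single points at the gas-phase geometries and is set against the gas phase; energies are electronic, at B3LYP-D3(BJ)/def2-SVP, the barrier counted from the complex of the two partners; 0.5 kcal/mol or less counts as about the same. The calculation finds a barrier of 20.4 kcal/mol in the gas phase. With the conductor-like model, acetonitrile raises the barrier by 0.9 kcal/mol; toluene raises it by 0.5 kcal/mol: the second counts as about the same as in the gas phase. With SMD, acetonitrile raises the barrier by 0.8 kcal/mol; toluene raises it by 0.6 kcal/mol. Which of the two continuum models is used, the conductor-like one or SMD, moves the barrier by no more than 0.5 kcal/mol for either solvent. By charge is meant the IAO charge. The labelled atoms are C2 and S1 of the carbon-sulfur double bond, O4 on S1, and C5 and C3 of the propene double bond; at them C2-C5 forms, O4-C3 forms, C2-S1 drops to a single bond, C5-C3 drops to a single bond, and S1-O4 is a single bond as drawn on both sides. Signs aside, the labelled atoms bear 0.50 e less charge at the transition state than at the reactant end of the path. Take 100 steps computed alike whose labelled atoms bear over 0.10 e less charge, signs aside, at the transition state: acetonitrile in the conductor-like model lowers the barrier in 31 of them, leaves it about the same in 35 and raises it in 34; this step is among the 34 with the higher barrier; in SMD acetonitrile raises this step's barrier. A basis as small as def2-SVP describes oxidised sulfur poorly. With the geometries unchanged, a better level, ωB97M-V/def2-TZVP, gives this step a gas-phase barrier of 29.0 kcal/mol.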